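`N[CH:8]=[O:4].C[CH:6](O)[OH:9]`

Two bonds have to be made, C8-H6 and O4-H9, and two have to be broken, H6-C6 and H9-O9. The reaction is `N[CH:8]=[O:4].C[CH:6](O)[OH:9]>>N[CH2:8][OH:4].C[C:6](O)=[O:9]`. In `N[CH:8]=[O:4]` the carbon C8 carries an amino group, one hydrogen and the doubly bonded oxygen O4. In `C[CH:6](O)[OH:9]` the carbon C6 carries a methyl group, two hydroxyl groups and the hydrogen H6; one of these hydroxyl groups is O9 with its hydrogen H9. Two hydrogens therefore leave one molecule and arrive at the other. H6 passes from carbon to carbon, H9 from oxygen to oxygen. As the drawn structures show, C8-O4 drops to a single bond in `N[CH2:8][OH:4]`, and C6-O9 rises to a double bond in `C[C:6](O)=[O:9]`. At the saddle point the reacting atoms C8, O4, H9, O9, C6 and H6 form a ring of six atoms. The saddle point and the minima on both sides were optimised at B3LYP-D3(BJ)/def2-SVP in the gas phase, and every other level is a single point on those geometries.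

How high is the barrier of this double hydrogen transfer, and how does the number move when the level changes? The convention comes before the numbers: barriers are counted from the separated molecules; unless something else is named they are given in electronic energy, in the gas phase, at B3LYP-D3(BJ)/def2-SVP. At the geometry's own level the calculation gives a 24.9 kcal/mol barrier in electronic energy above the separated molecules at B3LYP-D3(BJ)/def2-SVP in the gas phase. Between the two sides it gives a 0.8 kcal/mol reaction energy in electronic energy between the separate, relaxed molecules of the two sides at B3LYP-D3(BJ)/def2-SVP in the gas phase.

What remains of these values at the level of the same name that lacks the dispersion term? There the calculation gives a 29.0 kcal/mol barrier in electronic energy above the separated molecules at B3LYP/def2-SVP//B3LYP-D3(BJ)/def2-SVP in the gas phase. For the shift, going from B3LYP-D3(BJ)/def2-SVP to B3LYP/def2-SVP//B3LYP-D3(BJ)/def2-SVP, in electronic energy in the gas phase, raises the barrier, counted from the separated molecules, by 4.0 kcal/mol. The two sides are separated by a 0.5 kcal/mol reaction energy in electronic energy between the separate, relaxed molecules of the two sides at B3LYP/def2-SVP//B3LYP-D3(BJ)/def2-SVP in the gas phase.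

The third level differs in its name throughout. What does it give for the same two quantities? For the barrier the calculation gives a 34.0 kcal/mol barrier in electronic energy above the separated molecules at ωB97M-V/def2-TZVP//B3LYP-D3(BJ)/def2-SVP in the gas phase. Between the two sides it gives a -0.7 kcal/mol reaction energy in electronic energy between the separate, relaxed molecules of the two sides at ωB97M-V/def2-TZVP//B3LYP-D3(BJ)/def2-SVP in the gas phase. Against the geometry's own level, going from B3LYP-D3(BJ)/def2-SVP to ωB97M-V/def2-TZVP//B3LYP-D3(BJ)/def2-SVP, in electronic energy in the gas phase, raises the barrier, counted from the separated molecules, by 9.1 kcal/mol.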